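`CC(=O)c1ccc[c:6]([O:4]/[C:7](C)=[N:2]/C)c1`

Which bonds have to be made and broken among the labelled atoms C6, O4, C7 and N2 in `CC(=O)c1ccc[c:6]([O:4]/[C:7](C)=[N:2]/C)c1>>CC(=O)c1ccc[c:6]([N:2](C)[C:7](C)=[O:4])c1`?

As drawn, from left to right, this step is a Chapman rearrangement.

The bond to be made is C6-N2, and the bond to be broken is C6-O4. The two bonds share C6, a carbon of the benzene ring.

What is the reactant? It is an aryl imidate. Its benzene ring carries two substituents, an acetyl group and the oxygen O4, which stands on C6. The acetyl group is meta to C6, with one ring carbon between the two substituted positions.

What sits at the other reacting atoms? O4 has two single bonds, one to C6 and one to C7. C7 carries a methyl group and a double bond to N2. N2 carries a methyl group of its own. The reacting atoms thus lie in the chain C6-O4-C7-N2, and the new bond joins the two ends of that chain.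

What becomes of the two bonds inside the chain? O4-C7 rises to a double bond. C7-N2 drops to a single bond. Reactant and product are isomers, and each side of the reaction is one molecule.

What is new in the product? It is a tertiary amide. N2 now bears the ring carbon C6, its methyl group and C7. C7 bears its methyl group and O4 as a carbonyl oxygen. The acetyl group stands meta to C6 in the product as well.

Both barriers count from the reactant at its lowest located minimum, at B3LYP-D3(BJ)/def2-SVP in the gas phase, with geometries and harmonic frequencies of that level; in this class one molecule passes through the saddle point.

Zero-point energy is what a molecule's vibrations keep at absolute zero; a barrier takes in its change from starting point to saddle point.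

In electronic energy 40.7 kcal/mol, with zero-point energy 39.0 kcal/mol: this reaction's correction comes to -1.7 kcal/mol.

127 reactions of the class are counted: their median correction is -1.7 kcal/mol, and four of five run from -1.9 kcal/mol to -1.4 kcal/mol.

Taking 1.7 kcal/mol off the electronic barrier of each of these reactions gave the one with zero-point energy to within 0.3 kcal/mol in at least four cases in five: the margin to keep.

40.7 kcal/mol less 1.7 kcal/mol leaves 39.0 kcal/mol; computed: 39.0 kcal/mol; the gap, 0.0 kcal/mol, lies inside the margin.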